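In `[CH:8](CN(c1c(c(OCc2ccsc2)cc([c:6]1)C(=O)O)C(c1ccccc1)=O)C=O)=[CH2:3]>>c1c(ccs1)COc1cc(C(O)=O)[c:6]2c(c1C(=O)c1ccccc1)N(C=O)C[CH:8][CH2:3]2`, C6 is the ring carbon with an open valence, and it bears no substituent. Its two ring neighbours carry the carboxylic acid group and the nitrogen. That nitrogen holds a formyl group and the allyl group, whose terminal carbon C3 is doubly bonded to C8. Past the nitrogen-bearing carbon, the ring carries a benzoyl group and then a thienylmethoxy group; neither stands next to C6. In the product, C3 and C6 are bonded: C3-C6 forms. C3-C8 falls to a single bond, and C8 carries the open valence in the product. No bond breaks. The drawing shows an attack of an aryl radical on an allyl group that closes a six-membered ring.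

How close are C3 and C6 in the transition structure, and how much has C3-C8 stretched there? The transition state has C3-C6 of length 2.38 Å in the transition state and C3-C8 at 1.34 Å in the transition state. Beside these stand C3-C8 at 1.32 Å in the path's first minimum, and C3-C6 at 1.52 Å at the path's end with a C3-C8 distance of 1.49 Å at the end of the path.

How high is the barrier between reactant and product, and where does the step lie in energy? Both geometries and energies were obtained with OrbMol v2, which is a neural network potential. For the energies, barriers start from the path's first minimum, in gas-phase electronic energy. For this step, the calculation gives a 2.2 kcal/mol barrier. The step itself comes out with a -38.4 kcal/mol reaction energy between the two end minima. The barrier belongs to one initial conformer. The potential imitates ωB97M-V with def2-TZVPD.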